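Start with the labels in `C[C:4](=[O:1])[C:9](C1OCCO1)=[C:3]=[O:2].FC(F)(F)[CH:6]=[O:7]>>C[C:4]1=[C:9](C2OCCO2)[C:3](=[O:2])[O:7][C@@H:6](C(F)(F)F)[O:1]1`, where O1-C6 and C3-O7 are the bonds to be made. The left side holds two molecules. One is `C[C:4](=[O:1])[C:9](=[C:3]=[O:2])C1OCCO1`, a ketene: C3 carries O2 and is double-bonded to C9, and C9 in turn carries the acetyl carbon C4 with its oxygen O1. The other is `[O:7]=[CH:6]C(F)(F)F`, trifluoroacetaldehyde, with its carbonyl between C6 and O7. The right side is one molecule, `CC1=C(C2OCCO2)C(=O)O[C@@H](C(F)(F)F)O1`. The step drawn here, read from left to right, is a [4+2] cycloaddition of an alpha-oxoketene with a carbonyl compound to a 1,3-dioxin-4-one.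

O1-C6 forms between the acetyl oxygen of the ketene and the aldehyde carbon. C3-O7 forms between the ketene carbon and the aldehyde oxygen. These are the two new bonds, and no bond is lost outright: every pair of atoms bonded on the left stays bonded on the right. The rest is a shift of double bonds. O1-C4 drops to a single bond. C9-C3 drops to a single bond. C6-O7 drops to a single bond. C4-C9 rises to a double bond. C3 carries O2 as a carbonyl on both sides of the arrow.

The ring of the product has six members, four carbons and two oxygens. Going round it from O1, the atoms run C4, C9, C3, O7, C6 and back to O1.

Now the groups at the reacting atoms. C4 bears a methyl group. C9 bears a dioxolane ring, attached through the ring carbon between its two oxygens. That dioxolane has five ring members. C3 carries nothing beyond O2 and its neighbour C9. In the aldehyde, C6 bears one hydrogen and the trifluoromethyl group. In the product, O1 and O7 are both bonded to C6, which also keeps its hydrogen and its trifluoromethyl group, and C6 is drawn with one defined configuration. The new double bond C4-C9 has the methyl group at one end and the dioxolane ring at the other, and the carbonyl carbon C3 stands between C9 and O7.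

At B3LYP-D3(BJ)/def2-SVP in the gas phase: electronic energies, counted from the complex of the two partners; a bond's progress is the share made of its change in Wiberg bond order between the path's two ends. The barrier comes to 7.8 kcal/mol, the reaction energy to -23.6 kcal/mol. At the saddle point O1-C6 measures 1.92 Å (bond order 0.34) and C3-O7 measures 2.11 Å (bond order 0.20). On the mean the two forming bonds have come 26% of their way at the saddle point; the 91 steps of its class computed alike show a median of 24%, eight of ten between 21% and 31%: this step lies inside that span. These steps split at their median reaction energy, -23.1 kcal/mol: the more downhill half has its saddle points at a median of 23%, the other half at 27%: in this class the bonds have come less far at the saddle points of the more downhill steps; this step is of the more downhill half. Over 116 classes computed alike the classes' saddle points lie at a median of 27% in the most downhill third of the classes, by their median reaction energies (-107.7 kcal/mol to -31.9 kcal/mol), of 40% in the middle third and of 51% in the third at the uphill end (-6.0 kcal/mol to +37.8 kcal/mol); this step's class, at -23.1 kcal/mol, stands in the middle third; for related steps textbooks know this direction, the more downhill the earlier the saddle point, as the Hammond postulate. On a next step of this step's class allow for 7 points to either side of the class's median: eight of ten or more of its steps lie within that; less far the more downhill that next step is.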